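The step `O=[C:6]=[C:3](F)F.CC(C)[C:5]#[C:2]C>>CC(C)[C:5]1=[C:2](C)[C:3](F)(F)[C:6]1=O` has to make two new bonds, C3-C2 and C6-C5. No bond is drawn as breaking: C3-C6 drops to a single bond, and C5-C2 is drawn triple on the left and double on the right. As drawn, from left to right, this step is a [2+2] cycloaddition of a ketene with an alkyne to a cyclobutenone. Partner A is `O=[C:6]=[C:3](F)F`, which bears C3 and C6, and partner B is `C[C:2]#[C:5]C(C)C`, which bears C2 and C5. Around these four carbons, C3 carries two fluorine atoms, C6 carries the doubly bonded oxygen, C5 carries the isopropyl group and C2 carries a methyl group. The product holds a four-membered ring.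

What lengths do C3-C2 and C6-C5 have at the saddle point? The optimised structure, with a single imaginary frequency of 268i cm-1, has 2.76 Å for C3-C2 and 1.94 Å for C6-C5 at the transition state. The ring closes with C3-C2 at 1.52 Å at the product end of the path and C6-C5 at 1.50 Å. Bond orders are Wiberg bond orders in the IAO basis and charges are IAO charges, at B3LYP-D3(BJ)/def2-SVP. How far has each new bond come? The two bonds stand as C3-C2 with a bond order of 0.07 at the transition state and C6-C5 with a bond order of 0.35. In the same terms, C3-C2 stands at 7% of its change in bond order, and C6-C5 stands at 33% of its change in bond order. Along the path C3-C2 lags behind C6-C5. Where between the two ends does the saddle point lie? The saddle point is early, and the path has a single stage.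

Which partner gives electrons? Partner B has given up 0.27 e of charge at the transition state, and partner A has taken up 0.27 e of charge at the transition state. Energies come next. The setting, unless another is named: electronic energy, ωB97M-V/def2-TZVP//B3LYP-D3(BJ)/def2-SVP, the gas phase, with a barrier measured from the complex of the two partners. Among the frontier orbitals, the gap from the HOMO of partner A to the LUMO of partner B at B3LYP-D3(BJ)/def2-SVP, 7.8 eV, is larger than the gap from the HOMO of partner B to the LUMO of partner A at B3LYP-D3(BJ)/def2-SVP, 4.0 eV. What does it cost to bend each partner into shape? The electronic distortion energy of partner B at B3LYP-D3(BJ)/def2-SVP in the gas phase, 3.2 kcal/mol, is smaller than that of partner A, 15.3 kcal/mol. The distorted partners then meet with an electronic interaction energy of -20.1 kcal/mol between the two distorted partners at the transition state at B3LYP-D3(BJ)/def2-SVP in the gas phase. How high is the barrier? The calculation gives a 6.4 kcal/mol barrier at ωB97M-V/def2-TZVP//B3LYP-D3(BJ)/def2-SVP in the gas phase, in electronic energy, above the complex of the two partners. Where does the step end? The path arrives at a reaction energy of -71.5 kcal/mol at ωB97M-V/def2-TZVP//B3LYP-D3(BJ)/def2-SVP in the gas phase, in electronic energy, between the minima at the two ends of the path.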